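`C=C[N:9]=[N+:6]=[N-:1].CC(=O)O[CH:7]=[C:4](C)C`

Five atoms carry all the bond changes at the saddle point: N9, N6 and N1 of the azide, C7 and C4 of the alkene, closed into a ring of five reacting atoms. The partners are the vinyl azide `C=C[N:9]=[N+:6]=[N-:1]` and the enol acetate `CC(=O)O[CH:7]=[C:4](C)C`. N9 is the azide nitrogen that bears the vinyl group, N1 is the terminal nitrogen. C7 holds the acetoxy group and one hydrogen, C4 holds two methyl groups. Reading off the product `C=C[N:9]1[N:6]=[N:1][C@H:7](OC(C)=O)[C:4]1(C)C`: N9-C4 forms, N1-C7 forms, and C4-C7 and N9-N6 each drop to a single bond. The product as drawn keeps a nitrogen-nitrogen double bond inside its new ring, and the vinyl group stays on N9 untouched.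

Note to self on conventions before any energy: the level is B3LYP-D3(BJ)/def2-SVP in the gas phase and the energies are given in electronic energy, unless something else is named; a barrier is counted from the separated molecules. The saddle point and the minima on both sides were optimised there only; each further level is a single point on those structures.

Questions to keep in mind. What does going to each of the four further levels do to the barrier? How high is the barrier at each one? What does each give for the reaction energy?

Shifts, taken level by level. To start, going from B3LYP-D3(BJ)/def2-SVP to M06-2X/def2-TZVP//B3LYP-D3(BJ)/def2-SVP, in electronic energy in the gas phase, raises the barrier, counted from the separated molecules, by 9.6 kcal/mol. Next, going from B3LYP-D3(BJ)/def2-SVP to PBE0-D3(BJ)/def2-TZVP//B3LYP-D3(BJ)/def2-SVP, in electronic energy in the gas phase, raises the barrier, counted from the separated molecules, by 3.8 kcal/mol. Then the two basis sets of one functional. With the Pople-type one, going from B3LYP-D3(BJ)/def2-SVP to ωB97X-D/6-311+G(d,p)//B3LYP-D3(BJ)/def2-SVP, in electronic energy in the gas phase, raises the barrier, counted from the separated molecules, by 5.7 kcal/mol. With the other, going from B3LYP-D3(BJ)/def2-SVP to ωB97X-D/def2-TZVP//B3LYP-D3(BJ)/def2-SVP, in electronic energy in the gas phase, raises the barrier, counted from the separated molecules, by 9.0 kcal/mol.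

Now the barriers themselves, same order: the barrier in electronic energy above the separated molecules in the gas phase, always with the saddle point and the minima on both sides as optimised at B3LYP-D3(BJ)/def2-SVP, comes to 15.7 kcal/mol at B3LYP-D3(BJ)/def2-SVP, 25.3 kcal/mol at M06-2X/def2-TZVP, 19.5 kcal/mol at PBE0-D3(BJ)/def2-TZVP, 21.3 kcal/mol at ωB97X-D/6-311+G(d,p) and 24.6 kcal/mol at ωB97X-D/def2-TZVP.

Reaction energies, again in that order, beginning with the geometry's own level. The optimisation level has a reaction energy in electronic energy between the separate, relaxed molecules of the two sides at B3LYP-D3(BJ)/def2-SVP in the gas phase that comes to -28.5 kcal/mol. The next single point yields a reaction energy in electronic energy between the separate, relaxed molecules of the two sides at M06-2X/def2-TZVP//B3LYP-D3(BJ)/def2-SVP in the gas phase that comes to -28.9 kcal/mol. After it stands a reaction energy in electronic energy between the separate, relaxed molecules of the two sides at PBE0-D3(BJ)/def2-TZVP//B3LYP-D3(BJ)/def2-SVP in the gas phase that comes to -31.0 kcal/mol. The fourth entry is a reaction energy in electronic energy between the separate, relaxed molecules of the two sides at ωB97X-D/6-311+G(d,p)//B3LYP-D3(BJ)/def2-SVP in the gas phase that comes to -33.0 kcal/mol. The set closes with a reaction energy in electronic energy between the separate, relaxed molecules of the two sides at ωB97X-D/def2-TZVP//B3LYP-D3(BJ)/def2-SVP in the gas phase that comes to -29.4 kcal/mol.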